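The step `CO[C:2]1=[CH:8][C:5](=O)[C@@H:3]1Cl>>CO/[C:2]([CH:8]=[C:5]=O)=[CH:3]/Cl` starts from a four-membered carbon ring made of C2, C8, C5 and C3. C5 is the carbonyl carbon of that ring, and its oxygen lies outside the ring. C3, next to C5, is a saturated ring carbon and a stereocentre: it bears a chlorine atom and a hydrogen. C2 bears the methoxy group and is joined to C8 by the ring's double bond. C8 bears one hydrogen and stands between C2 and C5. The reactant is therefore a cyclobutenone with the chlorine on the carbon beside the carbonyl group and the methoxy group on the alkene carbon diagonally across the ring from C5. The product as drawn has no ring at all, and the one bond that breaks is C5-C3. No bond forms between atoms that were unbonded in the reactant, so the four carbons stay linked as an open chain running C3, C2, C8, C5. At one end of that chain, C5-C8 rises to a double bond, and C5 becomes the central carbon of a ketene, doubly bonded to both C8 and its oxygen. At the other end, C2-C3 rises to a double bond, which carries the methoxy group on C2 and the chlorine on C3. Between these two new double bonds, C8-C2 drops to a single bond. Two electron pairs are reorganised as drawn: the pair of C5-C3 and the second pair of C8-C2 become the second pairs of C5-C8 and C2-C3. The product is drawn with the chlorine and the methoxy group on opposite sides of the C2-C3 double bond. The step is thus the ring opening of a cyclobutenone to a vinylketene. Each number in a solvent rests on single points at the gas-phase geometries, in electronic energy at B3LYP-D3(BJ)/def2-SVP, and is set against the gas phase; the barrier is counted from the minimum at the reactant end of the path; up to 0.5 kcal/mol counts as about the same. For this ring opening the calculation finds a barrier of 29.8 kcal/mol in the gas phase. For acetonitrile, the conductor-like model raises the barrier by 2.2 kcal/mol; SMD raises it by 2.8 kcal/mol. For toluene, the conductor-like model raises the barrier by 1.2 kcal/mol; SMD raises it by 1.8 kcal/mol. In the conductor-like model the barrier comes out 1.0 kcal/mol higher in acetonitrile than in toluene. Charges are IAO charges. The labelled atoms are the four ring carbons C2, C8, C5 and C3 as drawn, where C5-C3 breaks, C5-C8 rises to a double bond, C2-C3 rises to a double bond and C8-C2 drops to a single bond. At the transition state the labelled atoms bear 0.27 e more charge, signs aside, than at the reactant end of the path. In every 100 steps computed alike whose labelled atoms bear over 0.10 e more charge, signs aside, at the transition state, acetonitrile in the conductor-like model lowers the barrier in 64, raises it in 15 and leaves it about the same in 21: this step belongs to the 15 with the higher barrier; in SMD acetonitrile raises this step's barrier.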